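Bonds to track in `COC(OC)[C@H:7]1[CH:3]=[N:8][CH2:5]1>>COC(OC)/[CH:7]=[CH:3]\[N:8]=[CH2:5]`: C7-C5 breaks, C7-C3 rises to a double bond, N8-C5 rises to a double bond, C3-N8 drops to a single bond. The step drawn here, read from left to right, is a four-electron ring opening of a 1-azetine.

Note to self on the count: one bond breaks and no new link between atoms forms. The other three bonds are present on both sides and change order.

Reactant: a four-membered ring of three carbons and one nitrogen. Walk round it: C7, C3, N8, C5, back to C7. C3 carries one hydrogen and is double-bonded to N8. N8 carries no hydrogen and no group; it has just its two ring neighbours, C3 and C5. C5 is a ring methylene with two hydrogens, bonded to N8 and C7. C7 is the substituted position: one hydrogen, the ring neighbours C3 and C5, and a dimethoxymethyl group, which is a carbon with one hydrogen and two methoxy groups. C7 is the one stereocentre as drawn.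

Product: an open chain built from the same atoms. Nothing enters or leaves, so the two species are isomers. Read along the chain from its end: C5 is now a methylene end, double-bonded to N8; N8 is singly bonded to C3; C3 keeps its hydrogen and is double-bonded to C7; C7 keeps its hydrogen and the dimethoxymethyl group. So there are two double bonds, joined through the single bond C3-N8. C7 is no longer a stereocentre, and the drawn double bond C7-C3 has the dimethoxymethyl carbon and N8 cis across it.

What the reacting atoms bear: of the two ends of the breaking bond C7-C5, C7 bears the dimethoxymethyl group and C5 bears hydrogens alone. The middle pair, C3 and N8, bear nothing beyond the hydrogen on C3. The methoxy oxygens stand two bonds away from C7. The dimethoxymethyl group comes through unchanged as drawn, on C7 at both ends of the step.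

At B3LYP-D3(BJ)/def2-SVP in the gas phase: electronic energies, counted from the minimum at the reactant end of the path; a bond's progress is the share made of its change in Wiberg bond order between the path's two ends. The barrier comes to 37.0 kcal/mol, the reaction energy to -4.6 kcal/mol. The saddle point in numbers: C7-C5 2.13 Å (bond order 0.57). There the breaking bond has come 45% of its way; in its class, 284 steps computed alike, the median is 46% and eight of ten lie between 44% and 50%: this step lies at the lower edge of that span, within a point of its end. Up to a reaction energy of -6.2 kcal/mol, their median, these steps make up the more downhill half, with saddle points at a median of 45%; the other half at 47%: in this class the bonds have come less far at the saddle points of the more downhill steps; this step is of the less downhill half. Taken class by class, 87 classes computed alike: the classes' saddle points lie at a median of 27% in the third with the most downhill median reaction energies (-107.9 kcal/mol to -31.5 kcal/mol), 39% in the middle third, 51% in the third at the uphill end (-9.5 kcal/mol to +39.7 kcal/mol); this step's class, at -6.2 kcal/mol, belongs to the last third; for related steps textbooks know this direction, the more downhill the earlier the saddle point, as the Hammond postulate. Eight of ten or more of the steps of this step's class keep within 4 points of its median; allow for as much on a next step of the class; less far the more downhill that next step is.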